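Start with the groups at the reacting atoms, as you find them in the drawing: `Cl[C:5]([CH:6]=[C:10]=[O:8])=[O:4].Fc1cc(F)cc([CH:3]=[O:7])c1>>Fc1cc(F)cc([C@@H:3]2[O:4][C:5](Cl)=[CH:6][C:10](=[O:8])[O:7]2)c1`. As drawn, from left to right, this step is a [4+2] cycloaddition of an alpha-oxoketene with a carbonyl compound to a 1,3-dioxin-4-one.

What do you have on the left? One partner is a ketene that carries an acid chloride group. C10 is the ketene carbon, double-bonded to O8 and to C6; C6 bears one hydrogen and links to C5, and C5 holds chlorine and the carbonyl oxygen O4. The other partner is a benzaldehyde. C3 bears one hydrogen, the carbonyl oxygen O7 and a benzene ring, and that ring has two fluorines, each meta to the ring carbon that bears C3.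

And on the right? You find one molecule with a new six-membered ring. Two bonds are new on this side: O4-C3 and C10-O7. Which bonds are gone? No atom leaves either partner, and no link between two atoms is broken. O4-C5 drops to a single bond, C6-C10 drops to a single bond, and C3-O7 drops to a single bond, while C5-C6 rises to a double bond.

What sits at those atoms now? C3 bears a hydrogen, the benzene ring and two ring oxygens, O4 and O7, and it is drawn as a stereocentre. C5 bears chlorine and is bonded to O4 and C6. C10 bears O8 as the carbonyl oxygen of an ester group whose other oxygen is O7.

One set of geometries, optimised at B3LYP-D3(BJ)/def2-SVP, serves both levels; all energies are electronic energies in the gas phase; each reaction energy is taken between the separate, relaxed molecules of the two sides. This step's reaction energy reads -16.9 kcal/mol at B3LYP-D3(BJ)/def2-SVP and -10.4 kcal/mol at B3LYP-D3(BJ)/def2-TZVP: a shift of +6.5 kcal/mol. Over 473 counted steps of this class, the same change of level shifts the reaction energy by +7.6 kcal/mol in the median, by +6.4 kcal/mol to +9.2 kcal/mol in eight of ten; this step is among those counted and lies inside that span. Given a further step of the class, the class's rule gives its reaction energy at B3LYP-D3(BJ)/def2-TZVP as the one at B3LYP-D3(BJ)/def2-SVP plus 7.6 kcal/mol; the margin is 1.6 kcal/mol (how far the span above reaches from its median); what the margin covers is the shift's spread among the counted steps, not the error of either level. Applied to this step, the rule turns -16.9 kcal/mol into -9.3 kcal/mol (plus 7.6 kcal/mol), where B3LYP-D3(BJ)/def2-TZVP gives -10.4 kcal/mol; 1.1 kcal/mol apart, inside the margin. B3LYP-D3(BJ)/def2-TZVP puts this step's reaction energy too high: on the same geometries ωB97M-V/def2-TZVP gives -18.2 kcal/mol.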